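For `[OH:3][CH2:2][CH2:4][CH3:6]>>[CH2:6]=[CH2:4].[O:3]=[CH2:2].[H][H]`, the one bond to be made is H6-H3, and the bonds to be broken are C6-H6, C4-C2 and O3-H3. The bonds that change in this step: a hydrogen-hydrogen bond forms, a carbon-carbon bond breaks, a carbon-hydrogen bond breaks, a hydrogen-oxygen bond breaks, a carbon-carbon single bond becomes a double bond and a carbon-oxygen single bond becomes a double bond; the members of its class, steps that start from one molecule, drawn from two public data sets and recomputed here, share this pattern. Membership goes by the changing bonds and by which of them share an atom, not by what else the molecule bears; the largest member has 8 non-hydrogen atoms. The reactant is propanol, a neutral, unbranched carbon chain. C2 is the carbon of the alcohol end: it bears O3, two hydrogens and C4. O3 carries H3, the hydroxyl hydrogen. C4 is the middle methylene carbon, with two hydrogens of its own, bonded to both C2 and C6. C6 is the terminal methyl carbon, and H6 is one of its three hydrogens. C4-C2 is the bond that divides the chain, giving a two-carbon fragment with C4 and C6 and a one-carbon fragment with C2 and O3. At the saddle point the reacting atoms form a ring of six atoms, linked as O3, C2, C4, C6, H6 and H3. The product side holds three neutral molecules. In ethene, C6-C4 is a double bond, and C6 and C4 each bear two hydrogens. In formaldehyde, C2-O3 is a double bond, C2 bears two hydrogens and O3 bears none. Dihydrogen is the pair H6-H3. Measured from the minimum at the reactant end of the path, the two barriers share one level, B3LYP-D3(BJ)/def2-SVP, which also gave geometries and harmonic frequencies; the gas counts as ideal, 1 atm, 298.15 K; in this class one molecule passes through the saddle point. To reach a free energy of activation the electronic barrier is corrected for zero-point energy, for thermal enthalpy and, through minus the temperature times its change, for entropy. A correction of -8.3 kcal/mol leads from this step's barrier of 83.9 kcal/mol in electronic energy to 75.6 kcal/mol in free energy. By itself the entropy term is -0.7 kcal/mol: on one molecule's way to the saddle point, translation and nearly all rotation stay as they were. Four in five of 41 counted steps of the class show a correction from -8.7 kcal/mol to -5.5 kcal/mol, median -7.5 kcal/mol; this step's correction lies inside that range. A margin of 2.0 kcal/mol around the electronic barrier less 7.5 kcal/mol took in at least four in five of these steps: keep it for a further step. Here: 76.4 kcal/mol with the median correction, 75.6 kcal/mol by the calculation: 0.8 kcal/mol apart, inside the margin. This step's electronic barrier is better taken from ωB97M-V/def2-TZVP, which on the same geometries gives 92.1 kcal/mol.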